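The forecaster thought at once of a six-membered ring: both atoms of the hydrogen molecule handed over to the two outer atoms of a four-atom conjugated chain. I want the structures down before its reasoning, so that I can redo this later without looking anything up.

The reactants are `[H][H]` and `[H]/[N:2]=[C:8]1\N[C:4]1=[C:9]=C`, and the product is `C=[CH:9][C:4]1=[C:8]([NH2:2])N1`. The chain is N2, C8, C4, C9. N2 is the imine nitrogen outside the three-membered ring, C8 and C4 are ring carbons, and C9 is the middle carbon of the allene unit. As drawn, C9-Ha forms, N2-Hb forms, and Hb-Ha breaks. C8-N2 drops to a single bond, C8-C4 rises to a double bond, and C4-C9 drops to a single bond. The six reacting atoms make up the ring of the transition state.

Now the forecast. The forecaster reasoned that the bond in the hydrogen molecule is strong and that the ring would have to stretch it while both new bonds were still weak. It thought that the nitrogen would take a proton-like hydrogen and C9 a hydride-like one, and that this polar character should take something off the barrier. The forecaster judged the product ring to be an unfavourable one, and it held that the reactant ring was already a costly one. It concluded that the push from the product side would be weak and that the barrier should stay high. For the geometry, the forecaster expected Hb-Ha to be clearly stretched. It expected N2-Hb to be rather short, because in the forecaster's view nitrogen binds hydrogen readily. The forecaster pictured the transition state as central.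

Next, what the calculation gives, geometry before energy. The saddle point shows 1.58 Å for C9-Ha and 1.50 Å for N2-Hb and 0.93 Å for Hb-Ha at the transition state. A note on terms for what comes next: by bond order is meant the Wiberg bond order in the IAO basis, by charge the IAO charge, at B3LYP-D3(BJ)/def2-SVP on the data set's geometries. The two new bonds come with a C9-Ha bond order of 0.34 at the transition state and an N2-Hb bond order of 0.33. The bond of the hydrogen molecule keeps an Hb-Ha bond order of 0.55. Along the chain the calculation gives a C8-N2 bond order of 1.62, a C8-C4 bond order of 1.24 and a C4-C9 bond order of 1.49. On how much of the change is done: the three forming and breaking bonds have made 40% of their change in bond order on average. The charges that the calculation gives for the two hydrogens are -0.04 e on Ha and 0.10 e on Hb. The two atoms that receive them carry -0.41 e on N2 and 0.04 e on C9.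

For the energies, the convention: energies are given in electronic energy at B3LYP-D3/TZVP in the gas phase, unless something else is named, and a barrier is counted from the separate reactants, each as the data set optimised it on its own. The energies are the RGD1 data set's own, at B3LYP-D3/TZVP; the set assigned the saddle point to this reaction with a trained classifier and reports no path followed from it at a DFT level; bond orders and charges are ours, at B3LYP-D3(BJ)/def2-SVP on the data set's geometries. The calculation gives a 42.1 kcal/mol barrier in electronic energy at B3LYP-D3/TZVP in the gas phase (above the separate reactants, each as the data set optimised it on its own). For the two sides it gives a reaction energy of -27.9 kcal/mol in electronic energy at B3LYP-D3/TZVP in the gas phase (between the molecules of the two sides, each as the data set optimised it on its own). The way back has a reverse barrier of 70.0 kcal/mol in electronic energy at B3LYP-D3/TZVP in the gas phase (above the product as the data set optimised it on its own).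

The verdicts, item by item. On the barrier: the blind forecast of 42.0 kcal/mol for the barrier in electronic energy at B3LYP-D3/TZVP in the gas phase (above the separate reactants, each as the data set optimised it on its own) came out 0.1 kcal/mol too low, which counts as a hit. On the bond that breaks: the blind forecast of 1.05 Å for Hb-Ha at the transition state came out 0.12 Å too long, which counts as a hit. On the bond to nitrogen: the forecast of 1.30 Å for N2-Hb came out 0.20 Å too short. On where the saddle point lies: the blind forecast that the transition state would be central does not hold: the transition state is early.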